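How does a five-membered ring fall into two carbonyl fragments while one hydrogen changes its carbon?

Reaction as drawn: `[H]/N=[C:5]1\[O:3][CH2:4][O:6][CH2:8]1>>[O:3]=[CH2:4].[H]/N=[CH:5]/[CH:8]=[O:6]`. The reactant `[H]/N=[C:5]1\[O:3][CH2:4][O:6][CH2:8]1` is a ring of five atoms: C5, O3, C4, O6, C8. C5 carries the exocyclic imine nitrogen and sits between O3 and C8. C4 is a methylene group held between the two oxygens. C8 carries H8.

Products: `[CH2:4]=[O:3]`, built from O3 and C4, and `[H]/N=[CH:5]/[CH:8]=[O:6]`, which keeps the imine, C5, C8 and O6. Reading the bonds off the drawings: C5-O3 breaks and O6-C4 breaks, which releases the O3, C4 unit. C8-H8 breaks and C5-H8 forms, a hydrogen shift between neighbouring carbons. C4-O3 rises to a double bond, and C8-O6 rises to a double bond. The reacting atoms at the saddle point form a ring of six: the five ring atoms and H8.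

Questions to keep open. Where does H8 sit between C8 and C5 at the saddle point? How stretched are the two ring bonds to oxygen there? Does the hydrogen shift or the ring opening stand further along? What does the whole thing cost?

Geometry comes next. For the hydrogen, C5-H8 at the transition state, 1.26 Å, is shorter than C8-H8, 1.66 Å. The reference value is C8-H8 measuring 1.10 Å in the reactant as the data set optimised it. For the ring bonds, O6-C4 at the transition state, 1.59 Å, is shorter than C5-O3, 1.65 Å. In the reactant the calculation gives O6-C4 measuring 1.41 Å in the reactant as the data set optimised it and C5-O3 measuring 1.38 Å.

Lengths of different bond types are awkward to set against each other, so bond orders are the next tool. Note to self: charges are IAO charges and bond orders are Wiberg bond orders in the IAO basis, at B3LYP-D3(BJ)/def2-SVP on the data set's geometries. For the hydrogen shift, C8-H8 has made 72% of its change in bond order at the transition state, and C5-H8 has made 62% of its change in bond order. For the ring opening, C5-O3 has made 43% of its change in bond order, and O6-C4 has made 27% of its change in bond order. Hydrogen shift against ring opening: at the transition state, C8-H8 is further along than C5-O3, and at the transition state, C5-H8 is further along than O6-C4. The two growing carbonyl bonds show C8-O6 with a bond order of 1.36 at the transition state and C4-O3 with a bond order of 1.17.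

Does the saddle point look like reactant or product? The calculation's verdict: on average the four forming and breaking bonds stand at 51% of their change in bond order at the transition state, and this is a central transition state.

Does H8 carry much charge while it sits between the carbons? The calculation gives 0.14 e on H8 in the reactant as the data set optimised it and then 0.12 e on H8 at the transition state.

Now energies. Convention: unless something else is named, an energy here is an electronic energy at B97-D3/def2-mSVP in the gas phase, and a barrier is counted from the reactant as the data set optimised it. The energies at B97-D3/def2-mSVP are those of the data set of Grambow, Pattanaik and Green; the set checked that the motion of the imaginary mode fits the bonds that change and reports no path followed down from the saddle point; bond orders, charges and any energy named at B3LYP-D3(BJ)/def2-SVP are ours, on the data set's geometries. For the forward step the calculation gives a barrier of 75.4 kcal/mol in electronic energy at B97-D3/def2-mSVP in the gas phase (above the reactant as the data set optimised it). A second functional on the same geometry gives a barrier of 82.3 kcal/mol in electronic energy at B3LYP-D3(BJ)/def2-SVP//B97-D3/def2-mSVP in the gas phase (above the reactant as the data set optimised it). Comparing the two sides, the calculation gives a reaction energy of 25.1 kcal/mol in electronic energy at B97-D3/def2-mSVP in the gas phase (between the two sides as the data set optimised them). For the way back it gives a reverse barrier of 50.3 kcal/mol in electronic energy at B97-D3/def2-mSVP in the gas phase (above the products as the data set optimised them together, as one complex).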